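`COC(C[C:1](C)([CH3:6])[S@@:9](C)=[O:8])OC`

Which bonds have to be made and broken? H6-O8 has to form, while H6-C6 and C1-S9 have to break, and you can read all three off the reaction as drawn: `COC(C[C:1](C)([CH3:6])[S@@:9](C)=[O:8])OC>>COC(C[C:1](C)=[CH2:6])OC.C[S:9][OH:8]`. As drawn, from left to right, this step is a sulfoxide syn elimination. What is the reactant, then? It is one open-chain molecule with no ring in it. Its sulfur, S9, carries a methyl group, the oxygen O8 through a double bond, and the carbon C1, and it is drawn as a stereocentre. C1 is a quaternary carbon: it bears S9, a methyl group, the methyl carbon C6 and a methylene group, and that methylene group is joined to a carbon with two methoxy groups and one hydrogen. Where does H6 start? It is one of the three hydrogens on C6, and O8 is the atom that receives it. What comes out? Two molecules. One is `[CH2:6]=[C:1](C)CC(OC)OC`: C6-C1 rises to a double bond, and C6 is now a methylene end. The other is `C[S:9][OH:8]`: O8 now bears the former H6 and is singly bonded to S9, which also carries the methyl group.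

Electronic energies in the gas phase, barriers from the reactant at its lowest located minimum; both levels on geometries from B3LYP-D3(BJ)/def2-SVP. +1.2 kcal/mol: by so much this step's barrier moves from M06-2X/def2-TZVP, 32.1 kcal/mol, to ωB97M-V/def2-TZVP, 33.3 kcal/mol. In its class the 121 steps computed alike have a median move of +1.5 kcal/mol; eight of ten of those steps lie between +1.0 kcal/mol and +1.8 kcal/mol: this step lies inside that span. Take what M06-2X/def2-TZVP gives for the barrier of a next step computed alike, add the class's median, and the result estimates the ωB97M-V/def2-TZVP barrier within an allowance of 0.5 kcal/mol: among the steps counted the allowance covered eight of ten or more. By themselves this step's two barriers differ by 1.2 kcal/mol; counting the median in, the sum is 33.6 kcal/mol, the distance 0.3 kcal/mol: within the allowance. The 121 steps counted include this step.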